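The ring in which the bonds change here is the five-atom ring of the transition state, and the reaction that passes through it is `N#C[C:7]#[N+:6][O-:4].O=[N+]([O-])/[CH:9]=[CH:2]/C1CC1>>N#C[C:7]1=[N:6][O:4][C@H:2](C2CC2)[C@H:9]1[N+](=O)[O-]`. Its five atoms are C7, N6 and O4 from one molecule and C9 and C2 from the other.

The first molecule is a nitrile oxide. C7 carries a cyano group and is triply bonded to N6, N6 bears a formal plus charge, and O4, bonded to N6, bears a formal minus charge. The second molecule is a nitroalkene. C9 carries the nitro group, C2 carries a cyclopropyl group, and a double bond joins the two carbons, each of which also carries one hydrogen.

Now read across to the right-hand side. C7 is bonded to C9 there and O4 is bonded to C2, so C7-C9 forms and O4-C2 forms. The drawing also settles which end meets which: the carbon with the nitro group meets C7, and the carbon with the cyclopropyl group meets O4. C7-N6 drops from a triple to a double bond, and C9-C2 drops to a single bond. N6 and O4 are neutral as drawn on the right, and N6-O4 is drawn as a single bond on both sides.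

The product is an isoxazoline, a five-membered ring running C7, N6, O4, C2, C9 and back to C7. The cyano group stays on C7, the nitro group on C9 and the cyclopropyl group on C2. C2 and C9 are now stereocentres, each keeping its hydrogen. All atoms of the two molecules end up in the one product.

No structure was relaxed in a solvent: each number there rests on single points at the gas-phase geometries and is set against the gas phase; energies are electronic, at B3LYP-D3(BJ)/def2-SVP, the barrier counted from the complex of the two partners; 0.5 kcal/mol or less counts as about the same.

The calculation gives the step a barrier of 17.3 kcal/mol in the gas phase.

The conductor-like model lowers the barrier by 0.8 kcal/mol in acetonitrile and lowers it by 0.4 kcal/mol in toluene: the second counts as about the same as in the gas phase.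

SMD lowers the barrier by 0.9 kcal/mol in acetonitrile and raises it by 0.2 kcal/mol in toluene: the second counts as about the same as in the gas phase.

Between the conductor-like model and SMD the barrier differs most for toluene: by 0.6 kcal/mol, SMD's being the higher.

Charges are IAO charges.

The labelled atoms are, as drawn, the nitrile oxide's C7, N6 and O4 and the alkene's C9 and C2: C7-C9 and O4-C2 form, C7-N6 drops to a double bond, C9-C2 drops to a single bond, and N6-O4 is drawn single on both sides.

At the transition state the labelled atoms bear 0.18 e less charge, signs aside, than at the reactant end of the path.

Take the 7,221 steps computed alike whose labelled atoms bear over 0.10 e less charge, signs aside, at the transition state: in every 100 of them acetonitrile in the conductor-like model lowers the barrier in 31, leaves it about the same in 37 and raises it in 32; this step is among the 31 with the lower barrier; in SMD acetonitrile lowers this step's barrier.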